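`[CH:6]#[N+:3][S-:7].C[C:2](C)=[N:8]CC#N`

We make one change on the board, and it stands on C6. In the hydrogen member C6 carries a hydrogen, as in `[CH:6]#[N+:3][S-:7]`, and in the trifluoromethyl member the same atom carries the trifluoromethyl group, as in `FC(F)(F)[C:6]#[N+:3][S-:7]`. The partner stays `C[C:2](C)=[N:8]CC#N` in both. We write the step for the hydrogen member as `[CH:6]#[N+:3][S-:7].C[C:2](C)=[N:8]CC#N>>C[C:2]1(C)[S:7][N:3]=[CH:6][N:8]1CC#N`.

Let us walk through the labels. Two bonds form, C6-N8 and S7-C2, N3-C6 drops from a triple to a double bond, and N8-C2 drops to a single bond. The drawn product holds a five-membered ring. C6 gains a bond in this step, and the changed group stands directly on that atom. That leaves us with three questions on the board. How high is the barrier in each member? How far has the new bond at C6 come at each transition state? And what of S7-C2, the other new bond?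

Let us settle the terms for the energies: unless something else is named, an energy here is an electronic energy at ωB97M-V/def2-TZVP on geometries from B3LYP-D3(BJ)/def2-SVP in the gas phase, and a barrier is counted from the separated molecules. Now the barrier, member against member: going from the hydrogen member to the trifluoromethyl member lowers the barrier in electronic energy above the separated molecules at ωB97M-V/def2-TZVP//B3LYP-D3(BJ)/def2-SVP in the gas phase by 6.1 kcal/mol, from 6.7 kcal/mol to 0.6 kcal/mol.

We turn to the two transition states and take them bond by bond. For bonds and atoms, the bond orders are of Wiberg's kind, in the IAO basis and the charges are IAO charges, at B3LYP-D3(BJ)/def2-SVP. As for their place on the path, the transition state is early in both members.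

The group stands on C6. The bond to ask about now is C6-N8. How far has it come in each member? The two members are about the same in the share of its change in bond order that C6-N8 has made and the charge on C2, all at the transition state.

Next on the board is S7-C2. How far has this one come? The share of its change in bond order that S7-C2 has made at the transition state of the trifluoromethyl member, 11%, is smaller than that at the transition state of the hydrogen member, 17%. Inside the trifluoromethyl member we can set the two new bonds against each other: C6-N8 is further along than S7-C2 at the transition state of the trifluoromethyl member.

Now the charges on the atoms of the new bonds. We begin at C6, the atom that carries the group: the charge on C6 at the transition state of the hydrogen member, -0.02 e, is more negative than that at the transition state of the trifluoromethyl member, 0.05 e. N8 is its partner in the new bond: the charge on N8 at the transition state of the trifluoromethyl member, -0.22 e, is more positive than that at the transition state of the hydrogen member, -0.25 e. What about the sulfur end of the other new bond? The calculation finds S7 with a charge of -0.10 e at the transition state of the hydrogen member and S7 with a charge of -0.08 e at the transition state of the trifluoromethyl member.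

Where does the step end, once the ring is closed? The reaction energy in electronic energy between the separate, relaxed molecules of the two sides at ωB97M-V/def2-TZVP//B3LYP-D3(BJ)/def2-SVP in the gas phase for the trifluoromethyl member, -53.3 kcal/mol, is lower than that for the hydrogen member, -46.9 kcal/mol.

We come back to the barrier for one last look: the barrier in electronic energy above the separated molecules at B3LYP-D3(BJ)/def2-SVP in the gas phase for the hydrogen member, 0.9 kcal/mol, is higher than that for the trifluoromethyl member, -6.0 kcal/mol.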